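A: On seeing `CO[C@H:9]([CH:2]=[CH2:3])[O:4][C:8](N(C)C)=[CH2:1]`, the forecaster thought at once of a single shift around six atoms. The drawn structures say what must happen. O4-C9 breaks and C1-C3 forms. C8 carries the dimethylamino group and C9 carries the methoxy group. The product is `CO/[CH:9]=[CH:2]\[CH2:3][CH2:1][C:8](N(C)C)=[O:4]`.

B: And from those two groups, what timing did it argue for?

A: The forecaster reasoned that the amino group would push electron density toward C1 and would make O4 eager to become a carbonyl oxygen. It reasoned that the methoxy group would steady any positive character at C9 as the carbon-oxygen bond stretched. The breaking bond was expected to run ahead while the new carbon-carbon bond would still be long.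

B: Yet where on the path did it put the saddle point?

A: The forecaster expected a transition state balanced between the two sides.

B: What about the height?

A: The forecaster argued that both groups should ease the climb. It thought that the boat would cost something against a chair, and it expected a further price for folding the open chain into a ring. The guessed barrier came from weighing these against each other.

B: Then the geometry. The reacting atoms form a boat-shaped ring of six atoms at the transition state. How long is the breaking bond there?

A: It starts with O4-C9 measuring 1.43 Å at the reactant end of the path, and the optimised saddle point has O4-C9 measuring 1.96 Å at the transition state. On that length, the forecast of 2.10 Å for O4-C9 is 0.14 Å longer than the calculated value and counts as a hit.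

B: Now the new bond.

A: The same structure shows C1-C3 measuring 2.60 Å, and the path ends with C1-C3 measuring 1.55 Å at the product end of the path. The blind forecast of 2.35 Å for C1-C3 at the transition state is 0.25 Å shorter than the calculated value.

B: Lengths of two different kinds of bond are awkward to set side by side. Are there bond orders?

A: Yes, with one convention: by bond order is meant the Wiberg bond order in the IAO basis, by charge the IAO charge, at B3LYP-D3(BJ)/def2-SVP. In those terms O4-C9 has made 58% of its change in bond order at the transition state, and C1-C3 has made 23% of its change in bond order.

B: Does the rest of the ring go along?

A: The calculation finds a C8-O4 bond order of 1.28 and a C9-C2 bond order of 1.26. Beside them stand a C1-C8 bond order of 1.46 and a C2-C3 bond order of 1.63.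

B: And the motion across the saddle point?

A: There is a single imaginary frequency of 340i cm-1. Within it, of the stretching of the two forming and breaking bonds in the imaginary mode, O4-C9 makes up 53%.

B: What of the sequence along the whole path?

A: Along the path O4-C9 changes before C1-C3, and along the path the bonds change in one stage.

B: Does O4 pick up charge?

A: Computed for that atom are a charge of -0.39 e on O4 at the reactant end of the path and a charge of -0.51 e on O4 at the transition state. For its partner there are a charge of 0.27 e on C9 at the reactant end of the path and a charge of 0.21 e on C9 at the transition state.

B: So where does the saddle point lie overall?

A: On average the two forming and breaking bonds stand at 41% of their change in bond order. As to its place on the path, the blind forecast that the transition state would be central holds: this is a central transition state.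

B: That leaves the energies. How are they counted?

A: Throughout, energies are given in free energy (harmonic, 1 M) at ωB97M-V/def2-TZVP//B3LYP-D3(BJ)/def2-SVP in the gas phase, unless something else is named, and a barrier is counted from the reactant at its lowest located minimum. Across the step the calculation yields a reaction energy in free energy (harmonic, 1 M) between the separate, relaxed molecules of the two sides at ωB97M-V/def2-TZVP//B3LYP-D3(BJ)/def2-SVP in the gas phase that comes to -28.1 kcal/mol.

B: And the climb?

A: The boat saddle point stands for a 24.7 kcal/mol barrier in free energy (harmonic, 1 M) above the reactant at its lowest located minimum at ωB97M-V/def2-TZVP//B3LYP-D3(BJ)/def2-SVP in the gas phase. For the height, the blind forecast of 26.0 kcal/mol for the barrier in free energy (harmonic, 1 M) above the reactant at its lowest located minimum at ωB97M-V/def2-TZVP//B3LYP-D3(BJ)/def2-SVP in the gas phase lies 1.3 kcal/mol over the calculated value and counts as a hit.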